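Exam question: for the step `CCC(=O)[C:1]1=[C:9](F)[C:7](=[O:3])[C:10](=[O:6])[O:5]1>>CCC(=O)[C:1]([C:9](F)=[C:7]=[O:3])=[O:5].[C-:10]#[O+:6]`, which bonds change, in what sequence, how high is the barrier, and what does the path look like?

The reactant is a five-membered ring with one ring oxygen. C10 carries the carbonyl oxygen O6 and sits between the ring oxygen O5 and C7. C7 carries the second carbonyl oxygen, O3, and its other ring neighbour is C9, which bears the fluorine. C1 lies between C9 and O5, is doubly bonded to C9 and bears the propanoyl group. The drawing breaks O5-C10 and C10-C7, so C10 leaves with O6 as carbon monoxide. On the other side of the arrow, O5 is a ketone oxygen on C1, and C9 and C7 belong to a ketene that ends in O3; C1-C9 has dropped to a single bond, and C10-O6 has risen to a triple bond.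

The step drawn here, read from left to right, is a loss of carbon monoxide from a furan-2,3-dione to an alpha-oxoketene.

The forecaster reasoned that the bond between the adjacent carbonyl carbons C10 and C7 would be intrinsically weak. The ester-type bond O5-C10 was expected to be stronger and its cleavage to lag. From the structures one would therefore expect C10-C7 to stretch first. The forecaster pictured O5-C10 lengthening only once the transition state had been passed. A second, distinct stage would then release the carbon monoxide. The forecaster judged that the transition state would be central. The forecaster argued that the loss of ring conjugation would have to be overcome on the climb.

The setting, unless another is named: electronic energy, B3LYP-D3(BJ)/def2-SVP, the gas phase, with a barrier measured from the minimum at the reactant end of the path. By bond order is meant the Wiberg bond order in the IAO basis.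

Take the atoms O5, C10 and C7: once 2% of the stretch of the path in which the bonds change lies behind, the electronic energy at B3LYP-D3(BJ)/def2-SVP in the gas phase has come to 8.6 kcal/mol above the minimum at the reactant end of the path; O5-C10 measures 1.47 Å (bond order 0.88), C10-C7 measures 1.60 Å (0.84).

Where does the transition state lie? The transition state is reached at 54% of the stretch of the path in which the bonds change. The blind forecast that the transition state would be central does not hold: early or late is judged here by the bond orders: on average the two breaking bonds have come 73% of their way at the transition state (early under 40%, late over 60%), which makes it late; the place on the way, in per cent of the stretch, is a second measure.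

How high is the barrier? The calculation gives a barrier of 31.7 kcal/mol in electronic energy above the minimum at the reactant end of the path at ωB97M-V/def2-TZVP//B3LYP-D3(BJ)/def2-SVP in the gas phase. Beside it stands a barrier of 33.0 kcal/mol in electronic energy above the minimum at the reactant end of the path at B3LYP-D3(BJ)/def2-SVP in the gas phase. The blind forecast of 35.0 kcal/mol for the barrier in electronic energy above the minimum at the reactant end of the path at B3LYP-D3(BJ)/def2-SVP in the gas phase came out 2.0 kcal/mol too high, which counts as a hit.

Do O5-C10 and C10-C7 change together or one after the other? The blind forecast that C10-C7 would change before O5-C10 along the path does not hold: along the path C10-C7 lags behind O5-C10. O5-C10 is half changed at 22% of the stretch of the path in which the bonds change, and C10-C7 is half changed at 46% of that stretch.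

Now the shape of the path. The blind forecast that the path would run in two stages does not hold: the path has a single stage.

Past the transition state, look again at C10: once 99% of the stretch of the path in which the bonds change lies behind, the electronic energy at B3LYP-D3(BJ)/def2-SVP in the gas phase has come to 30.4 kcal/mol above the minimum at the reactant end of the path; O5-C10 measures 2.52 Å (bond order 0.06), C10-C7 measures 2.71 Å (0.05).

The path goes on beyond the point at 99% of that stretch: the energy there is still 4.2 kcal/mol above the minimum at the product end of the path. The step has a reaction energy that comes to 26.2 kcal/mol in electronic energy between the minima at the two ends of the path at B3LYP-D3(BJ)/def2-SVP in the gas phase.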